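Which bonds have to be made and broken in `c1ccc([C@:9]23[CH:10]=[CH:5][C@H:1]([CH:11]=[CH:2]2)[CH2:3][CH2:6]3)nc1>>c1ccc(-[c:9]2[cH:10][cH:5][cH:1][cH:11][cH:2]2)nc1.[CH2:3]=[CH2:6]`, and how far does the barrier of this step depend on the way it is computed?

Two bonds have to break, C9-C6 and C1-C3, and C3-C6 rises to a double bond. The step drawn here, read from left to right, is a retro-Diels-Alder loss of an alkene from a bicyclooctadiene to an arene. The reactant, `c1ccc([C@:9]23[CH:10]=[CH:5][C@H:1]([CH:11]=[CH:2]2)[CH2:3][CH2:6]3)nc1`, is a bicyclic carbon skeleton with a pyridine ring as its one substituent. Its two bridgeheads are C9 and C1, and three bridges link them. One bridge runs through C10 and C5, joined by the double bond C10-C5. A second runs through C2 and C11, joined by the double bond C11-C2. The third runs through C6 and C3, two methylene groups joined by a single bond. C9 carries no hydrogen: it is bonded to C10, C2, C6 and a carbon of the pyridine ring, the one next to the ring nitrogen. C1 carries one hydrogen and is bonded to C5, C11 and C3. The pyridine ring has none of the bonds that change.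

The two breaking bonds are the links that tie the saturated bridge to the bridgeheads, so that bridge leaves as ethene, `C=C`. The other product is `[cH:1]1[cH:5][cH:10][c:9](-c2ccccn2)[cH:2][cH:11]1`. Its new arene ring is the six-membered ring C9, C10, C5, C1, C11, C2: C9-C10, C9-C2, C5-C1 and C1-C11 gain double-bond character, while C10-C5 and C11-C2 give up double-bond character. C9 now bears the pyridine ring as the ring's one substituent, and C1 bears its hydrogen.

The geometries come from B3LYP-D3(BJ)/def2-SVP; the barriers, electronic energies in the gas phase, count from the reactant at its lowest located minimum. This step's barrier reads 26.3 kcal/mol at B3LYP/def2-SVP and 25.5 kcal/mol at B3LYP-D3(BJ)/def2-SVP, a move by -0.8 kcal/mol. For that change the class's median is -1.1 kcal/mol over 114 steps computed alike; eight of ten lie between -1.5 kcal/mol and -0.8 kcal/mol; this step lies at the upper edge of that span. The barrier at B3LYP/def2-SVP with the class's median added came within 0.4 kcal/mol of the barrier at B3LYP-D3(BJ)/def2-SVP in eight of ten or more of these steps: allow for as much on a next step of the class. For this step too the sum came within the allowance: 25.2 kcal/mol, 0.3 kcal/mol from its barrier at B3LYP-D3(BJ)/def2-SVP; with nothing added the two barriers lie 0.8 kcal/mol apart; this step is one of the 114 steps counted.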